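Which bonds have to be made and which broken in `CC(=O)[CH:3]=[N+:8]=[N-:1].CC[C:2]#[C:9]C>>CC[C:2]1=[C:9](C)[C@H:3](C(C)=O)[N:8]=[N:1]1`? C3-C9 and N1-C2 form, and the ring of C2, C9, C3, N8 and N1 closes, five atoms in all. No bond breaks outright as drawn. C3-N8 drops to a single bond, and C9-C2, the triple bond of the alkyne, drops to a double bond. C3 keeps its acetyl group and its hydrogen, C9 its methyl group, C2 its ethyl group. The step drawn here, read from left to right, is a 1,3-dipolar cycloaddition of a diazo compound to an alkyne.

All of that is read from the drawing, and the drawing holds no energy. How high is the pass between the two ends? A sceptic asks first what that question refers to: which kind of energy, counted from which point, at which level, in which medium? Each of these has to be named before any figure is worth quoting. To fix the terms, unless something else is named, an energy here is an electronic energy at ωB97M-V/def2-TZVP on geometries from B3LYP-D3(BJ)/def2-SVP in the gas phase and a barrier is counted from the separated molecules. On those terms the saddle point carries a 20.2 kcal/mol barrier in electronic energy above the separated molecules at ωB97M-V/def2-TZVP//B3LYP-D3(BJ)/def2-SVP in the gas phase.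

Is that the barrier, or one barrier among several? A barrier is a difference, and its foot has to be named. The two partners also meet in a complex, a minimum of its own at the reactant end of the path. From that foot the calculation gives a 25.5 kcal/mol barrier in electronic energy above the complex of the two partners at ωB97M-V/def2-TZVP//B3LYP-D3(BJ)/def2-SVP in the gas phase. How far apart do the two starting points lie at the level of the geometries? Counted from the complex of the two partners the barrier in electronic energy at B3LYP-D3(BJ)/def2-SVP in the gas phase is 6.9 kcal/mol higher than counted from the separated molecules. Keep basis-set superposition in mind: with a double-zeta basis, partners that sit close use each other's basis functions, so the complex and the saddle point both come out a few kcal/mol too low relative to the separated molecules.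

The foot is now named; what about the level? The structures stay the same, and the energy evaluated on them is what changes. On the geometries optimised at B3LYP-D3(BJ)/def2-SVP, the saddle point's and those of the minima on both sides, the barrier in electronic energy above the separated molecules in the gas phase comes to 16.1 kcal/mol at B3LYP-D3(BJ)/def2-SVP, 22.6 kcal/mol at B3LYP/6-31G(d), 18.3 kcal/mol at PBE0-D3(BJ)/def2-TZVP, 19.5 kcal/mol at ωB97X-D/def2-SVP and 20.2 kcal/mol at ωB97M-V/def2-TZVP. To start, going from B3LYP-D3(BJ)/def2-SVP to B3LYP/6-31G(d)//B3LYP-D3(BJ)/def2-SVP, in electronic energy in the gas phase, raises the barrier, counted from the separated molecules, by 6.5 kcal/mol. Next, going from B3LYP-D3(BJ)/def2-SVP to PBE0-D3(BJ)/def2-TZVP//B3LYP-D3(BJ)/def2-SVP, in electronic energy in the gas phase, raises the barrier, counted from the separated molecules, by 2.2 kcal/mol. Then, going from B3LYP-D3(BJ)/def2-SVP to ωB97X-D/def2-SVP//B3LYP-D3(BJ)/def2-SVP, in electronic energy in the gas phase, raises the barrier, counted from the separated molecules, by 3.4 kcal/mol.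

What does a continuum medium do to the count? Two media, each with two models, have to be read. At B3LYP-D3(BJ)/def2-SVP, in electronic energy, a conductor-like polarizable continuum model of acetonitrile in place of the gas phase raises the barrier, counted from the separated molecules, by 3.3 kcal/mol, and at B3LYP-D3(BJ)/def2-SVP, in electronic energy, the SMD (solvation model based on density) continuum model of acetonitrile in place of the gas phase raises the barrier, counted from the separated molecules, by 3.3 kcal/mol. For the other medium, at B3LYP-D3(BJ)/def2-SVP, in electronic energy, a conductor-like polarizable continuum model of toluene in place of the gas phase raises the barrier, counted from the separated molecules, by 1.8 kcal/mol, and at B3LYP-D3(BJ)/def2-SVP, in electronic energy, the SMD (solvation model based on density) continuum model of toluene in place of the gas phase raises the barrier, counted from the separated molecules, by 2.0 kcal/mol.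

Where does the step lead? The path ends with a -37.7 kcal/mol reaction energy in electronic energy between the minima at the two ends of the path at B3LYP-D3(BJ)/def2-SVP in the gas phase. It also shows a -42.0 kcal/mol reaction energy in electronic energy between the minima at the two ends of the path at ωB97M-V/def2-TZVP//B3LYP-D3(BJ)/def2-SVP in the gas phase.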